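Which bonds change when `CC[C:8](C)=[N+:1]=[N-:6].CO[C:5]#[C:2]C>>CC[C@@:8]1(C)[N:1]=[N:6][C:2](C)=[C:5]1OC` runs, and how high is the barrier of this step?

Two bonds have to be made, C8-C5 and N6-C2, and none has to break outright. Of the bonds already there, C8-N1 drops to a single bond and C5-C2 drops to a double bond.

Now read the partners. In the diazo compound, C8 carries a methyl group and an ethyl group and is doubly bonded to N1, and N1 is doubly bonded to N6. N1 bears the formal positive charge, N6 bears the formal negative charge, and N6 is the end atom of the chain. In the alkyne, C5 and C2 are the carbons of the triple bond; C5 carries a methoxy group through its oxygen, and C2 carries a methyl group.

The chain has two ends, the triple bond has two ends, and the drawing pairs them: C8 meets the methoxy-bearing carbon, and N6 meets the methyl-bearing carbon. Walk round the product: C8, N1, N6, C2, C5 and back to C8, a ring of five atoms. Both formal charges are gone as drawn. N1 and N6 are joined by a double bond inside the ring, and the ring's other double bond joins C2 and C5. C8 now holds four separate groups: the methyl group, the ethyl group, N1 and C5. The product is drawn as one of the two mirror forms at that centre.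

At the saddle point the reacting atoms form a ring of five atoms. Now to the height of that point.

Each number in a solvent rests on single points at the gas-phase geometries, in electronic energy at B3LYP-D3(BJ)/def2-SVP, and is set against the gas phase; the barrier is counted from the complex of the two partners; up to 0.5 kcal/mol counts as about the same. In the calculation this step has a barrier of 14.3 kcal/mol in the gas phase. The conductor-like model raises the barrier by 0.9 kcal/mol in acetonitrile and raises it by 0.5 kcal/mol in toluene: the second counts as about the same as in the gas phase. SMD raises the barrier by 0.6 kcal/mol in acetonitrile and raises it by 0.3 kcal/mol in toluene: the second counts as about the same as in the gas phase. Which of the two continuum models is used, the conductor-like one or SMD, moves the barrier by no more than 0.5 kcal/mol for either solvent. Charges are IAO charges.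

The labelled atoms are C8, the carbon bearing the methyl and ethyl groups, the nitrogens N1 and N6, and the alkyne carbons C5 and C2; at them C8-C5 and N6-C2 form, C8-N1 drops to a single bond and C5-C2 drops to a double bond.

Signs aside, the labelled atoms bear 0.18 e less charge at the transition state than at the reactant end of the path. Of every 100 steps computed alike whose labelled atoms bear over 0.10 e less charge, signs aside, at the transition state, acetonitrile in the conductor-like model lowers the barrier in 31, leaves it about the same in 36 and raises it in 33: this step is one of the 33 with the higher barrier; in SMD acetonitrile raises this step's barrier.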